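`FC(F)(F)c1ccc([N:6]=[N+:7]=[N-:8])cc1.C/[CH:1]=[CH:4]/C>>C[C@H:1]1[N:6](c2ccc(C(F)(F)F)cc2)[N:7]=[N:8][C@@H:4]1C`

`FC(F)(F)c1ccc([N:6]=[N+:7]=[N-:8])cc1.CO/[CH:1]=[CH:4]/C>>CO[C@@H:1]1[N:6](c2ccc(C(F)(F)F)cc2)[N:7]=[N:8][C@H:4]1C`

As drawn, from left to right, either reaction is a 1,3-dipolar cycloaddition of an azide to an alkene.

The methyl member and the methoxy member start from the same azide: a benzene ring carries the azide chain through N6 and, para to it, a trifluoromethyl group. The chain runs N6, N7, N8, with a formal positive charge on N7 and a formal negative charge on N8. The partner in each member is an open-chain alkene with its two substituents drawn trans across the double bond between C1 and C4, and C4 bears a methyl group in both. In both members two bonds form, N6-C1 and N8-C4, and these close a five-membered ring of N6, N7, N8, C4 and C1. C1-C4 drops to a single bond, and N6-N7 drops to a single bond. No bond breaks outright. The one group that is changed stands on C1, an atom that gains a bond to N6. In the methyl member C1 carries a methyl group, and the alkene is a butene with one methyl group on each of C1 and C4. In the methoxy member C1 carries a methoxy group, attached through its oxygen, and the alkene is a methoxypropene. Each product is a triazoline without formal charges: the aryl group stands on N6, a double bond joins N7 and N8, and C1 and C4 keep their substituents as ring carbons.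

All barriers here come from one level, B3LYP-D3(BJ)/def2-SVP, in the gas phase; one set of geometries, from B3LYP-D3(BJ)/def2-SVP, serves both kinds of energy, and the harmonic frequencies come from there too; gaps of 1.0 kcal/mol or less are left uncalled; both members' barriers are counted from the separated molecules; a free energy here means 298.15 K and an ideal gas at 1 atm for every molecule; the free energy, unlike the electronic energy, counts that two separate molecules give up free motion to reach one saddle point. The methyl member's barrier stands at 12.8 kcal/mol and the methoxy member's at 11.5 kcal/mol in electronic energy; between the two lies a gap of 1.3 kcal/mol, the methoxy member being the lower. The barriers in free energy are 25.8 kcal/mol for the methyl member and 24.1 kcal/mol for the methoxy member; the methoxy member's is the lower by 1.7 kcal/mol. The change from electronic energy to free energy moves the methyl member's barrier by +13.0 kcal/mol and the methoxy member's by +12.6 kcal/mol; taken as the methoxy member's barrier less the methyl member's, the gap is -1.3 kcal/mol in electronic energy and -1.7 kcal/mol in free energy, a move of 0.4 kcal/mol. Across 490 counted pairs of 505 reactions in this class, a single barrier moves by a median of 13.8 kcal/mol, the gap of a pair by a median of 0.5 kcal/mol, signs left aside; eight of ten gaps stay within 1.0 kcal/mol; of the 278 pairs whose gap is called in electronic energy, the order in free energy is the same in 222, the reverse in none and too close to call in 56; this pair is among those counted. If a further pair of this class is in question, carry the gap over from electronic energy to free energy unchanged and allow 1.0 kcal/mol, which covers eight cases of ten; a barrier by itself moves by 13.8 kcal/mol in the median, at least twice as far as a gap (0.5 kcal/mol); what is counted is what the change of the kind of energy does to a pair's gap, not the error of the harmonic treatment. With 0.4 kcal/mol, the move of this pair's gap lies within the allowance of 1.0 kcal/mol; and the order stands: the lower barrier is the methoxy member's in electronic energy and in free energy.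

How often such an estimate holds was counted on some computed cases of the class; for further cases it may hold less often.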